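Here is the molecule you asked about: `n1c(ccnc1Nc1cc2[cH:1][c:6]([nH]c2cc1)[C:3]([NH:2][c:4]1[cH:5]ncnc1)=[O:8])-c1cnccc1`. Walk it from the pyridine end. The pyridine ring carries a pyrimidine ring, and an amine bridge joins that pyrimidine to the six-membered half of an indole. On the five-membered half of the indole, C6, bonded to C1, carries the carbonyl carbon C3, which holds O8. C3 is bonded to N2, and N2 holds H2 and C4 of a second pyrimidine ring, where C5 is the ring neighbour of C4. The moving part is C3-N2. What happens here is a turn about the bond from carbon to nitrogen of an N-aryl amide. Start and end are drawn alike. A neural network potential named OrbMol v2 gave coordinates and energies.

Given only the drawing and the motion, the forecaster took C3-N2 for an amide link whose partial double-bond character came from the lone pair on N2 feeding the carbonyl, and judged the barrier to be mainly the resonance lost on turning. The forecaster then reasoned that this barrier would sit below that of a simple alkyl amide, as the electron-poor pyrimidine ring already pulled on the nitrogen lone pair and could keep some of it through C4 at the saddle point, while the indole donated into the carbonyl and eased its demand on N2. The start was pictured as the usual secondary amide, almost flat, with the ring on N2 beside O8, H2 toward the indole side, and a weak contact from the hydrogen on C5 to O8. In the end form, the forecaster thought, the pyrimidine ring had to sit against the indole at C6 and C1 and twist out of plane, losing conjugation and the contact with O8 and gaining strain and dipole repulsion, which put that form uphill. At the transition state the forecaster pictured a pyramidalised nitrogen with the resonance gone, and therefore a stretched C3-N2.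

Now the calculation. Numbers mean gas-phase electronic energy, measured from the starting minimum. On that scale the turn crosses a 13.9 kcal/mol barrier. The path was followed from a single initial conformer. The guess for the barrier, 15.5 kcal/mol, lay 1.6 kcal/mol too high. The second minimum sits 2.9 kcal/mol above the first. The final form then faces a barrier of 11.0 kcal/mol for the way back. The guess of 4.0 kcal/mol for the end minus the start came out 1.1 kcal/mol too high.

Now take the geometry. C3-N2 runs from 1.37 Å through 1.45 Å at the top of the barrier to 1.37 Å. On the axis at the saddle point the forecaster gave 1.43 Å, which is 0.02 Å too short. In the starting form the total of the bond angles around N2 is 359°, at the top of the barrier about 340°, in the final form 359°. The torsion O8-C3-N2-H2 is about 175° in the starting form, 67° at the top of the barrier and about 0° in the final form. At the top of the barrier the torsion angle O8-C3-N2-C4 comes to -62°; it is about 5° in the starting form and about -165° in the final form. The side of O8 is held by C4 in the starting form and by H2 in the final form. At the top of the barrier C4 and H2 straddle the carbonyl plane and lean toward O8. Just one of the two paths over the top was calculated. The neighbouring bonds join in. At the top of the barrier C3-C6 is 1.45 Å; it is 1.48 Å in the starting form and 1.48 Å in the final form. At the top of the barrier the twist about C3-C6 (zero when flat) comes to about 0°; it is about 5° in the starting form and about 15° in the final form. A turn about N2-C4 comes with the motion; the twist about N2-C4 (zero when flat) reads about 35° at the top of the barrier, against about 20° in the starting form and about 60° in the final form. A last word on the energies. The potential approximates ωB97M-V/def2-TZVPD.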